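The forecaster saw the drawn structures, the list of changing bonds, the level of theory and the medium, and saw no number of the calculation. The step is `C=[C:9]1C=[C:1]1[CH:3]=[N+:2]=[C-:6]C>>C=[C:9]1C=[C:1]=[CH:3][N:2]=[C:6]1C`. In the reactant `C=[C:9]1C=[C:1]1[CH:3]=[N+:2]=[C-:6]C` a three-membered carbon ring holds C9 and C1. C9 carries an exocyclic methylene group. C1 carries a chain that runs over C3 and N2 to C6, and C6 bears a methyl group and the formal negative charge beside the formally positive N2. In the product `C=[C:9]1C=[C:1]=[CH:3][N:2]=[C:6]1C` a six-membered ring holds C9, C1, C3, N2 and C6. Between the two drawings, C6-C9 forms and C9-C1 breaks. As drawn, C6-N2 is a double bond on both sides, N2-C3 drops to a single bond, and C3-C1 rises to a double bond. The reacting atoms form a ring of five atoms at the transition state.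

The forecaster reasoned that C6 is a nucleophilic carbon held close to C9 by the chain. It reasoned that pushing electrons into C9 would allow the ring bond to C1 to depart, so that the two changes should be coupled. The forecaster argued that the small ring would give up much energy on opening, while the product ring with its cumulated double bonds was thought to give some of it back. The barrier was expected to be moderate, since the forecaster judged the attacking carbon already positioned, the dipole reactive and the breaking bond weak. For the geometry, the forecaster expected the forming bond to be still rather long at the saddle point. The breaking bond was expected to be stretched only moderately, since the forecaster thought that cleavage should be easy once attack had begun. The forecaster concluded that formation and cleavage would advance alike and that the transition state would be central.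

The geometry comes before the energies. At the saddle point the calculation gives C6-C9 at 2.18 Å and C9-C1 at 1.66 Å at the transition state. For what follows, by bond order is meant the Wiberg bond order in the IAO basis, by charge the IAO charge, at B3LYP-D3(BJ)/def2-SVP on the data set's geometries. The calculation gives C6-C9 with a bond order of 0.36 at the transition state and C9-C1 with a bond order of 0.62. Two bonds of the chain appear as C6-N2 with a bond order of 1.86 and C3-C1 with a bond order of 1.35. On how far each of the two main bonds has come: C6-C9 stands at 32% of its change in bond order, and C9-C1 stands at 39% of its change in bond order. As the calculation has it, the two forming and breaking bonds have made 36% of their change in bond order on average.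

The question of height needs a convention: barriers are counted from the reactant as the data set optimised it on its own; unless something else is named they are given in electronic energy, in the gas phase, at B3LYP-D3/TZVP. The energies are the RGD1 data set's own, at B3LYP-D3/TZVP; the set assigned the saddle point to this reaction with a trained classifier and reports no path followed from it at a DFT level; bond orders and charges are ours, at B3LYP-D3(BJ)/def2-SVP on the data set's geometries. The calculation gives a barrier of 40.5 kcal/mol in electronic energy at B3LYP-D3/TZVP in the gas phase (above the reactant as the data set optimised it on its own). For the balance of the two sides it gives a reaction energy of -25.5 kcal/mol in electronic energy at B3LYP-D3/TZVP in the gas phase (between the molecules of the two sides, each as the data set optimised it on its own). The back reaction faces, by the same calculation, a 66.0 kcal/mol reverse barrier in electronic energy at B3LYP-D3/TZVP in the gas phase (above the product as the data set optimised it on its own).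

The verdicts can now be taken item by item. On the height: the blind forecast of 18.0 kcal/mol for the barrier in electronic energy at B3LYP-D3/TZVP in the gas phase (above the reactant as the data set optimised it on its own) came out 22.5 kcal/mol too low. On the forming bond: the blind forecast of 2.05 Å for C6-C9 at the transition state came out 0.13 Å too short, which counts as a hit. On the breaking bond: the forecast of 1.85 Å for C9-C1 came out 0.19 Å too long. On the place of the saddle point between the two sides: the blind forecast that the transition state would be central does not hold: the saddle point is early.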